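`CC[CH:8]=[N+:5]=[N-:4].CC(C)[C:2]#[CH:9]>>CC[C@H:8]1[N:5]=[N:4][C:2](C(C)C)=[CH:9]1`

`CC[CH:8]=[N+:5]=[N-:4].CCO[C:2]#[CH:9]>>CCO[C:2]1=[CH:9][C@H:8](CC)[N:5]=[N:4]1`

Each of the two reactions drawn here, read from left to right, is a 1,3-dipolar cycloaddition of a diazo compound to an alkyne.

In both members the same diazo compound, diazopropane, meets a terminal alkyne. Its carbon C8 carries a hydrogen and an ethyl group and is double-bonded to N5, which is double-bonded in turn to the terminal nitrogen N4; the drawing puts a formal positive charge on N5 and a formal negative charge on N4. Each alkyne has a hydrogen on C9 and its substituent on C2. Two bonds form in each reaction: C8-C9 and N4-C2. No bond is drawn as breaking outright. C8-N5 drops to a single bond, and C9-C2, triple in the alkyne, is a double bond in the product. The one group that is changed sits on C2. In the isopropyl member it is an isopropyl group, attached through its central carbon; in the ethoxy member it is an ethoxy group, attached through its oxygen. C2 is itself an atom of the new N4-C2 bond, which places the group directly on a reacting atom. Each product is a neutral five-membered ring, running C8, N5, N4, C2, C9, with a double bond between N5 and N4, an ethyl group on C8 and the varied group on C2.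

The two barriers have the same kind of zero: the separated molecules; every barrier below is an electronic energy in the gas phase; the energies at both levels rest on the geometries optimised at B3LYP-D3(BJ)/def2-SVP; gaps of 1.0 kcal/mol or less are left uncalled.

For the isopropyl member the barrier at M06-2X/def2-TZVP is 15.3 kcal/mol, for the ethoxy member it is 16.7 kcal/mol, a gap of 1.4 kcal/mol with the isopropyl member as the lower.

The barriers at ωB97M-V/def2-TZVP are 13.9 kcal/mol for the isopropyl member and 15.2 kcal/mol for the ethoxy member; the isopropyl member's is the lower by 1.3 kcal/mol.

Going from M06-2X/def2-TZVP to ωB97M-V/def2-TZVP, the barrier of the isopropyl member moves by -1.4 kcal/mol, that of the ethoxy member by -1.5 kcal/mol; the gap, the ethoxy member's barrier less the isopropyl member's, goes from +1.4 kcal/mol to +1.3 kcal/mol: a move of 0.1 kcal/mol.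

Taking the counted pairs of the class together, 412 pairs of 386 reactions, the sizes of the moves have these medians: 1.7 kcal/mol for a barrier, 0.2 kcal/mol for a gap; for eight of ten gaps the move is 0.5 kcal/mol or less; 314 of the pairs have a gap that is called at M06-2X/def2-TZVP: at ωB97M-V/def2-TZVP the order is kept in 297 of these, turned round in none and too close to call in 17; this pair is one of those counted.

Turning to a further pair of the class, carry the gap over from M06-2X/def2-TZVP to ωB97M-V/def2-TZVP unchanged and allow 0.5 kcal/mol, which covers eight cases of ten; a single barrier is another matter: its median move, 1.7 kcal/mol, is at least twice the gap's, 0.2 kcal/mol; these numbers leave aside how near either level comes to the truth.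

For this pair the gap's move is 0.1 kcal/mol: within the 0.5 kcal/mol that covers eight cases of ten; the pair's order holds: the isopropyl member has the lower barrier at M06-2X/def2-TZVP and at ωB97M-V/def2-TZVP.

How often such an estimate holds was counted on some computed cases of the class; for further cases it may hold less often.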